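Frontier orbital energies come first, for this step: `CC(C)(c1cccc(F)c1)[C:2]#[CH:7].C[S:9][OH:3]>>CC(C)(c1cccc(F)c1)[C:2](=[CH2:7])[S@@:9](C)=[O:3]`. Partner A is `[CH:7]#[C:2]C(C)(C)c1cccc(F)c1`, which bears C2 and C7, and partner B is `C[S:9][OH:3]`, which bears O3, H3 and S9. The calculation places the HOMO of partner A at -6.8 eV at B3LYP-D3(BJ)/def2-SVP and the LUMO of partner A at -0.6 eV at B3LYP-D3(BJ)/def2-SVP. Next to these stand the HOMO of partner B at -6.1 eV at B3LYP-D3(BJ)/def2-SVP and the LUMO of partner B at -0.1 eV at B3LYP-D3(BJ)/def2-SVP. For a first look at which partner gives electrons, pair each filled orbital with the other molecule's empty one: the gap from the HOMO of partner A to the LUMO of partner B at B3LYP-D3(BJ)/def2-SVP, 6.8 eV, is larger than the gap from the HOMO of partner B to the LUMO of partner A at B3LYP-D3(BJ)/def2-SVP, 5.5 eV. I still need the charges at the saddle point to answer that properly.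

The step drawn here, read from left to right, is a syn addition of a sulfenic acid to an alkyne over five centres, giving the vinyl sulfoxide.

Now the drawing, atom by atom. C7 is the alkyne end that carries one hydrogen. C2 is the other alkyne carbon, and it is joined to a carbon bearing two methyl groups and a fluorophenyl ring. In partner B, S9 carries a methyl group and O3, and O3 carries H3. On the right of the arrow, C7-H3 and C2-S9 form and O3-H3 breaks, while S9 stays bonded to O3. C7-C2 is drawn triple on the left and double on the right, and S9-O3 goes from single to double.

Open questions for the saddle point: how long are these three bonds there, how far has each one come, and does the hydrogen move in step with its two neighbours on oxygen and carbon?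

The saddle point shows 1.46 Å for C7-H3 and 2.37 Å for C2-S9 and 1.15 Å for O3-H3 at the transition state. Before going on, a note on terms: bond orders are Wiberg bond orders in the IAO basis and charges are IAO charges, at B3LYP-D3(BJ)/def2-SVP. Bond by bond, C7-H3 has made 37% of its change in bond order at the transition state, and O3-H3 has made 38% of its change in bond order. Next, C2-S9 has made 46% of its change in bond order. For the hydrogen, at the transition state, O3-H3 and C7-H3 are about equally far along, and along the path O3-H3 and C7-H3 change together. Over the whole path, the path runs in one stage, and this is a central transition state.

Back to the electrons: which way does charge run? At the saddle point, partner B has given up 0.17 e of charge at the transition state, and partner A has taken up 0.17 e of charge at the transition state. Sulfur is the atom to check, with S9 with a charge of 0.33 e at the reactant end of the path and S9 with a charge of 0.61 e at the transition state.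

Now energies: energies are given in free energy (harmonic, 1 atm) at ωB97X-D/def2-SVP//B3LYP-D3(BJ)/def2-SVP in the gas phase and a barrier is counted from the complex of the two partners, unless something else is named. What does it cost to bend each molecule into its saddle-point shape? Here the electronic distortion energy of partner A at B3LYP-D3(BJ)/def2-SVP in the gas phase, 21.2 kcal/mol, is larger than that of partner B, 17.7 kcal/mol. Set against that cost is an electronic interaction energy of -35.4 kcal/mol between the two distorted partners at the transition state at B3LYP-D3(BJ)/def2-SVP in the gas phase.

How high is the barrier? The calculation arrives at an 18.7 kcal/mol barrier in free energy (harmonic, 1 atm) above the complex of the two partners at ωB97X-D/def2-SVP//B3LYP-D3(BJ)/def2-SVP in the gas phase. And where does the step end? The vinyl sulfoxide closes the path with a reaction energy that comes to -11.6 kcal/mol in free energy (harmonic, 1 atm) between the minima at the two ends of the path at ωB97X-D/def2-SVP//B3LYP-D3(BJ)/def2-SVP in the gas phase.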